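A: The forecaster could see the structures, the bonds that change, the level and the medium. It could see no number of the calculation.

B: Then start from the structures.

A: Here is the reaction as drawn: `[CH:1](=[O:8])c1c(ccs1)-n1cccc1.C1CC[CH:11]=[C:4](C1)[N:7]1CCC[C@H]1[C:2]([OH:6])=O>>c1(c([C@H:1]([C@H:11]2CCCC/[C:4]2=[N+:7]2/[C@@H](CCC2)[C:2]([O-:6])=O)[OH:8])scc1)-n1cccc1`. The step is an addition of a proline enamine to an aldehyde.

B: What can be read off the drawing?

A: The two reactants are the substrate and the cyclohexanone proline enamine. In the substrate, C1 carries the aldehyde oxygen O8. In the enamine, H6 sits on O6 of the acid group. In the product, C1 is bonded to C11, the former H6 sits on O8, N7 bears a formal positive charge and O6 a formal negative one. C1-C11 forms, O8-H6 forms and H6-O6 breaks. C4-C11 drops to a single bond, N7-C4 becomes double and O8-C1 becomes a single bond.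

B: What did the forecaster make of the barrier?

A: The forecaster reasoned that C11 would attack C1 as the acid delivered H6 to O8. It expected charge to separate. It thought the closeness of the two charged groups would keep this affordable. The forecaster argued that the ring conjugated with the aldehyde should make that aldehyde a weaker electrophile.

B: And on the other side of the ledger?

A: The forecaster reasoned that the acid should strongly activate the carbonyl and that the enamine should be a very good donor. It assumed that dispersion between two fairly large partners would lower the electronic energy of the transition state. It reasoned that no entropy penalty would enter such an energy. The forecaster concluded that these favourable factors should outweigh the drawbacks.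

B: Did it say where the proton would sit?

A: The forecaster argued that an incipient alkoxide should be far more basic than a carboxylate. It reasoned that H6 should shift toward O8 once C1-C11 was substantially formed. It expected a clearly stretched H6-O6 bond at the saddle point, with O8-H6 the shorter of the two.

B: Now the calculation. What stands behind its energies?

A: Gas-phase electronic energy is meant, counted from the separate molecules. A neural network potential named OrbMol v2 gave both geometries and energies.

B: How high is the step?

A: The step has a 3.0 kcal/mol barrier. The blind forecast of 7.0 kcal/mol for the barrier lies 4.0 kcal/mol over the calculated value. Next comes a -12.5 kcal/mol reaction energy, between the isolated, relaxed molecules of both sides. The path was followed from one starting conformer.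

B: What does the saddle point look like around the new carbon-carbon bond?

A: GFN2-xTB supplied the bond orders, of Wiberg's kind. The computation finds a C1-C11 distance of 1.57 Å at the product end and C1-C11 measuring 1.98 Å at the saddle point. The same structure shows C1-C11 with a bond order of 0.42. Around it stand C4-C11 with a bond order of 1.32, N7-C4 with a bond order of 1.38 and O8-C1 with a bond order of 1.41. The acid group adds O6-C2 with a bond order of 1.25.

B: And the two bonds to H6?

A: Their bond orders are O8-H6 with a bond order of 0.19 and H6-O6 with a bond order of 0.64. For the bond that forms, the optimised structures have O8-H6 of length 1.00 Å at the path's end and O8-H6 measuring 1.43 Å at the saddle point. The guess of 1.16 Å for O8-H6 is 0.27 Å shorter than the calculated value.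

B: Then the bond that breaks.

A: Here the optimised structures have H6-O6 at 0.98 Å at the reactant end and H6-O6 measuring 1.04 Å at the saddle. The guess of 1.28 Å for H6-O6 is 0.24 Å longer than the calculated value. The potential was fitted to ωB97M-V in def2-TZVPD. To agree with DFT on steps of this kind, the energy of the saddle point was lowered by three tenths of a kcal/mol. The electronic energies hold no zero-point energy, while a hydrogen moves in this step.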